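`COc1ccc([C:8]([O:6][CH2:2][CH:1]=[CH2:5])=[NH:9])cc1`

Two bonds have to be dealt with in this step: N9-C5 must form and O6-C2 must break in `COc1ccc([C:8]([O:6][CH2:2][CH:1]=[CH2:5])=[NH:9])cc1>>COc1ccc([C:8](=[O:6])[NH:9][CH2:5][CH:1]=[CH2:2])cc1`. The step drawn here, read from left to right, is a [3,3]-sigmatropic rearrangement of an allylic imidate to an amide (the Overman type).

On the left side, C8 carries the aromatic ring with its methoxy group, a double bond to N9 and a single bond to O6. O6 is joined to the methylene carbon C2, and C2 is bonded to C1, which holds the double bond to C5. On the right side, N9 is attached to C5, so the three-carbon chain is bound through its other end. The drawing also asks for a redistribution of the remaining bonds: C8-O6 rises to a double bond, N9-C8 drops to a single bond, C2-C1 rises to a double bond, and C1-C5 drops to a single bond.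

The saddle point of this step and the minima on both sides were optimised at B3LYP-D3(BJ)/def2-SVP in the gas phase. At the saddle point, N9, C8, O6, C2, C1 and C5 form a ring of six atoms, lying roughly as in the chair form of cyclohexane. How high is the barrier on these structures? What do single points at other levels give for the same saddle point and the same two minima? How large is each difference, and in which direction does it run?

What follows is electronic energy at B3LYP-D3(BJ)/def2-SVP in the gas phase, with each barrier counted from the reactant at its lowest located minimum, wherever nothing else is named. The optimised structures carry a 35.7 kcal/mol barrier at B3LYP-D3(BJ)/def2-SVP in the gas phase, in electronic energy, above the reactant at its lowest located minimum. Single points on the same structures come next. The first of them returns a 37.5 kcal/mol barrier at B3LYP/6-31G(d)//B3LYP-D3(BJ)/def2-SVP in the gas phase, in electronic energy, above the reactant at its lowest located minimum. A change of functional brings a 41.5 kcal/mol barrier at M06-2X/6-31G(d)//B3LYP-D3(BJ)/def2-SVP in the gas phase, in electronic energy, above the reactant at its lowest located minimum. With that functional and a change of basis set, the saddle point stands at a 41.4 kcal/mol barrier at M06-2X/6-311+G(d,p)//B3LYP-D3(BJ)/def2-SVP in the gas phase, in electronic energy, above the reactant at its lowest located minimum. A further functional and basis set give a 37.4 kcal/mol barrier at PBE0-D3(BJ)/def2-TZVP//B3LYP-D3(BJ)/def2-SVP in the gas phase, in electronic energy, above the reactant at its lowest located minimum.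

Now the reaction energies, on the same minima. The optimised structures carry a -20.0 kcal/mol reaction energy at B3LYP-D3(BJ)/def2-SVP in the gas phase, in electronic energy, between the reactant and the product, each at its lowest located minimum. The first single point returns a -17.1 kcal/mol reaction energy at B3LYP/6-31G(d)//B3LYP-D3(BJ)/def2-SVP in the gas phase, in electronic energy, between the reactant and the product, each at its lowest located minimum. For the second, the calculation assigns a -16.6 kcal/mol reaction energy at M06-2X/6-31G(d)//B3LYP-D3(BJ)/def2-SVP in the gas phase, in electronic energy, between the reactant and the product, each at its lowest located minimum. The third comes to a -16.8 kcal/mol reaction energy at M06-2X/6-311+G(d,p)//B3LYP-D3(BJ)/def2-SVP in the gas phase, in electronic energy, between the reactant and the product, each at its lowest located minimum. The fourth yields a -18.8 kcal/mol reaction energy at PBE0-D3(BJ)/def2-TZVP//B3LYP-D3(BJ)/def2-SVP in the gas phase, in electronic energy, between the reactant and the product, each at its lowest located minimum.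

What remains is the size and direction of each difference in the barrier from the geometry's own level, in the same order as before. For the first of the single points, from B3LYP-D3(BJ)/def2-SVP to B3LYP/6-31G(d)//B3LYP-D3(BJ)/def2-SVP the barrier, counted from the reactant at its lowest located minimum, rises by 1.8 kcal/mol; both barriers are in electronic energy in the gas phase. For the second, from B3LYP-D3(BJ)/def2-SVP to M06-2X/6-31G(d)//B3LYP-D3(BJ)/def2-SVP the barrier, counted from the reactant at its lowest located minimum, rises by 5.8 kcal/mol; both barriers are in electronic energy in the gas phase. For the third, from B3LYP-D3(BJ)/def2-SVP to M06-2X/6-311+G(d,p)//B3LYP-D3(BJ)/def2-SVP the barrier, counted from the reactant at its lowest located minimum, rises by 5.7 kcal/mol; both barriers are in electronic energy in the gas phase. And for the fourth, from B3LYP-D3(BJ)/def2-SVP to PBE0-D3(BJ)/def2-TZVP//B3LYP-D3(BJ)/def2-SVP the barrier, counted from the reactant at its lowest located minimum, rises by 1.7 kcal/mol; both barriers are in electronic energy in the gas phase.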